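`C1CC1/[CH:1]=[CH:3]/[CH:4]=[CH2:8].C[N:5]=[O:6]`

C8-N5 and C1-O6: those are the two bonds you have to make in `C1CC1/[CH:1]=[CH:3]/[CH:4]=[CH2:8].C[N:5]=[O:6]>>C[N:5]1[CH2:8][CH:4]=[CH:3][C@@H:1](C2CC2)[O:6]1`. The step drawn here, read from left to right, is a hetero-Diels-Alder reaction of a diene with a heterodienophile. What is the diene? It is `[CH2:8]=[CH:4]/[CH:3]=[CH:1]/C1CC1`, a chain of four carbons, C1, C3, C4 and C8, with double bonds C3-C1 and C8-C4. C8 is a methylene end. C1 carries one hydrogen and a cyclopropyl group, and the C3-C1 double bond is drawn trans. And the partner? It is `C[N:5]=[O:6]`, nitrosomethane, with a methyl group on N5 and a double bond N5-O6. Which atom binds which end of the diene? N5 binds C8, and O6 binds C1. What becomes of the double bonds? C3-C1 drops to a single bond, C8-C4 drops to a single bond, N5-O6 drops to a single bond, and C4-C3 rises to a double bond. At the saddle point the reacting atoms form a ring of six atoms, and the arrangement is exo, with the methyl group as the reference. The product, `C[N:5]1[CH2:8][CH:4]=[CH:3][C@@H:1](C2CC2)[O:6]1`, has a new six-membered ring: N5 now bears C8, O6 and its methyl group, and C1, drawn as a stereocentre, bears O6 beside its cyclopropyl group. In this class two molecules meet at the saddle point; its barriers here are measured from the separated molecules, at B3LYP-D3(BJ)/def2-SVP, on that level's own geometries and harmonic frequencies, each gas ideal at 1 atm, 298.15 K. A Gibbs free energy of activation adds to the electronic barrier the changes in zero-point energy, thermal enthalpy and, times minus the temperature, entropy. The electronic barrier of this step, 9.5 kcal/mol, becomes 24.8 kcal/mol in free energy: the correction amounts to +15.3 kcal/mol. Two molecules become one unit at the saddle point, so free motion turns into vibration: the entropy term alone comes to +14.1 kcal/mol. Four in five of 630 counted steps of the class show a correction from +14.2 kcal/mol to +15.9 kcal/mol, median +15.1 kcal/mol; this step's correction lies inside that range. A margin of 0.9 kcal/mol around the electronic barrier plus 15.1 kcal/mol took in at least four in five of these steps: keep it for a further step. 9.5 kcal/mol plus 15.1 kcal/mol makes 24.6 kcal/mol; computed: 24.8 kcal/mol; the gap, 0.2 kcal/mol, lies inside the margin. B3LYP-D3(BJ)/def2-SVP puts this step's electronic barrier too low: on the same geometries ωB97M-V/def2-TZVP gives 19.9 kcal/mol.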